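`c1ccc([C:7](c2ccccn2)=[O+:8][O-:4])nc1.[NH3:6]`

Which groups sit on the reacting atoms? Two pyridine rings sit on C7, each joined to it through the ring carbon next to the ring nitrogen, in the reaction as drawn: `c1ccc([C:7](c2ccccn2)=[O+:8][O-:4])nc1.[NH3:6]>>c1ccc([C:7](c2ccccn2)([O:8][OH:4])[NH2:6])nc1`.

As drawn, from left to right, this step is an addition of an N-H bond across a carbonyl oxide.

What are the two molecules on the left? The first, `[O-:4][O+:8]=[C:7](c1ccccn1)c1ccccn1`, is the carbonyl oxide. Its C7 carries the two rings and a double bond to O8. O8 bears a formal positive charge, and O4, the terminal oxygen bonded to O8, bears a formal negative charge. The second, `[NH3:6]`, is ammonia: N6 carries three hydrogens, and the one named H6 is the hydrogen that reacts. This molecule has no formal charge.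

What stands on the right? The product side holds one molecule, `[NH2:6][C:7]([O:8][OH:4])(c1ccccn1)c1ccccn1`, with no formal charge on any atom. Its C7 has four neighbours: the two ring carbons, N6 and O8. N6 is now an amino group with two hydrogens. O8 links C7 to O4, and O4 ends the chain with the former H6, which makes a hydroperoxy group.

Which bonds are new and which are gone? C7-N6 is a new bond, joining the ammonia nitrogen to the carbonyl oxide carbon. O4-H6 is a new bond at the terminal oxygen. N6-H6 breaks, and H6 passes from N6 to O4. C7-O8 drops to a single bond.

Both levels are run on one set of geometries, from B3LYP-D3(BJ)/def2-SVP; the energies are electronic, in the gas phase; each reaction energy is taken between the separate, relaxed molecules of the two sides.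

This step's reaction energy is -48.7 kcal/mol at B3LYP-D3(BJ)/def2-SVP and -40.4 kcal/mol at B3LYP-D3(BJ)/def2-TZVP: a shift of +8.3 kcal/mol.

Within the class, over 41 counted steps, shifts run from +7.1 kcal/mol to +9.2 kcal/mol in eight cases of ten, with a median of +8.1 kcal/mol; among those counted, this step lies inside that span.

On a further step of the class, the estimate of the reaction energy at B3LYP-D3(BJ)/def2-TZVP is the value at B3LYP-D3(BJ)/def2-SVP plus 8.1 kcal/mol, usually to within 1.1 kcal/mol (how far that span reaches from its median); such a margin covers the move from one level to the other and says nothing of the error left at the second.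

On this step: -48.7 kcal/mol plus 8.1 kcal/mol gives -40.6 kcal/mol; the value computed at B3LYP-D3(BJ)/def2-TZVP is -40.4 kcal/mol, a gap of 0.2 kcal/mol, inside the margin; if the 8.1 kcal/mol is left out, the gap comes to 8.3 kcal/mol.

How often such an estimate holds was counted on some computed cases of the class; for further cases it may hold less often.

B3LYP-D3(BJ)/def2-TZVP puts this step's reaction energy too high: on the same geometries ωB97M-V/def2-TZVP gives -51.0 kcal/mol.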